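What do the drawn structures alone tell us? In `CC[C:5](C)=[N+:2]=[N-:8]` the carbon C5 carries an ethyl and a methyl group and is joined to N2, which in turn is joined to the end nitrogen N8. In `N#CC[CH:9]=[CH2:1]` the methylene end C1 is joined to C9, and C9 carries a cyanomethyl group. The product `CC[C@@:5]1(C)[N:2]=[N:8][CH2:1][C@@H:9]1CC#N` holds a five-membered ring. To reach it, C5-C9 forms and N8-C1 forms, while C9-C1 and C5-N2 each drop to a single bond.

How high should the climb be? The forecaster reasoned that the cyano group, one saturated carbon away, would leave the alkene close to an unactivated one. It reasoned that the two alkyl groups on C5 would make the diazo partner reactive, but expected them to hamper the approach at a carbon that becomes quaternary. For the reaction energy, the forecaster argued that the trade of two pi bonds for two sigma bonds should release much energy, and it thought that the substituted ring would trim that release somewhat.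

Before any energy is quoted, what has to be fixed is its meaning: unless something else is named, an energy here is an electronic energy at ωB97M-V/def2-TZVP on geometries from B3LYP-D3(BJ)/def2-SVP in the gas phase, and a barrier is counted from the separated molecules. With that settled, the saddle point stands at a barrier of 11.9 kcal/mol in electronic energy above the separated molecules at ωB97M-V/def2-TZVP//B3LYP-D3(BJ)/def2-SVP in the gas phase. On the height of the climb, the blind forecast of 14.0 kcal/mol for the barrier in electronic energy above the separated molecules at ωB97M-V/def2-TZVP//B3LYP-D3(BJ)/def2-SVP in the gas phase lies 2.1 kcal/mol over the calculated value. Where does the product lie? The calculation finds a reaction energy in electronic energy between the separate, relaxed molecules of the two sides at ωB97M-V/def2-TZVP//B3LYP-D3(BJ)/def2-SVP in the gas phase that comes to -42.4 kcal/mol. The blind forecast of -35.0 kcal/mol for the reaction energy in electronic energy between the separate, relaxed molecules of the two sides at ωB97M-V/def2-TZVP//B3LYP-D3(BJ)/def2-SVP in the gas phase lies 7.4 kcal/mol over the calculated value.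

Is that barrier one number only? With the structures left untouched, on the geometries optimised at B3LYP-D3(BJ)/def2-SVP, the saddle point's and those of the minima on both sides, the barrier in electronic energy above the separated molecules in the gas phase comes to 8.4 kcal/mol at B3LYP-D3(BJ)/def2-SVP, 11.0 kcal/mol at B3LYP-D3(BJ)/def2-TZVP, 13.2 kcal/mol at M06-2X/def2-TZVP, 11.1 kcal/mol at ωB97X-D/6-311+G(d,p) and 11.9 kcal/mol at ωB97M-V/def2-TZVP. How does each compare with the level of the geometries? With the basis set alone changed, going from B3LYP-D3(BJ)/def2-SVP to B3LYP-D3(BJ)/def2-TZVP//B3LYP-D3(BJ)/def2-SVP, in electronic energy in the gas phase, raises the barrier, counted from the separated molecules, by 2.6 kcal/mol. Next, going from B3LYP-D3(BJ)/def2-SVP to ωB97X-D/6-311+G(d,p)//B3LYP-D3(BJ)/def2-SVP, in electronic energy in the gas phase, raises the barrier, counted from the separated molecules, by 2.8 kcal/mol. Finally, going from B3LYP-D3(BJ)/def2-SVP to M06-2X/def2-TZVP//B3LYP-D3(BJ)/def2-SVP, in electronic energy in the gas phase, raises the barrier, counted from the separated molecules, by 4.9 kcal/mol.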